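Question: which bonds change in the step `C[C:8]#[N+:2][O-:5].C[C@@H](Br)[CH:6]=[O:9]>>C[C@@H](Br)[C@H:6]1[O:5][N:2]=[C:8](C)[O:9]1`, and how large is its barrier?

In the nitrile oxide `C[C:8]#[N+:2][O-:5]`, a methyl group sits on C8, which is triply bonded to N2; N2 carries a positive formal charge and O5 a negative one. In the aldehyde `C[C@@H](Br)[CH:6]=[O:9]`, C6 bears a hydrogen and is double-bonded to O9, and its neighbour is a stereocentre carrying bromine, a methyl group and a hydrogen.

The step drawn here, read from left to right, is a 1,3-dipolar cycloaddition of a nitrile oxide to a carbonyl group.

Two bonds form: C8-O9 and O5-C6. C8-N2 drops to a double bond, and O9-C6 drops to a single bond. The product carries a new five-membered ring with no formal charges. In it, C6 is a new stereocentre bearing O5, O9, its hydrogen and the bromine-bearing carbon, and C8 bears the methyl group, O9 and the double bond to N2.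

In this class two molecules meet at the saddle point; level, geometries and harmonic frequencies: B3LYP-D3(BJ)/def2-SVP; ideal gases, 298.15 K, 1 atm each; barriers count from the separated molecules. To the electronic barrier are added the changes in zero-point energy and thermal enthalpy and the entropy term, which is minus the temperature times the change in entropy. A correction of +12.9 kcal/mol leads from this step's barrier of 8.8 kcal/mol in electronic energy to 21.7 kcal/mol in free energy. Taken alone the entropy term amounts to +12.6 kcal/mol; joining two freely moving molecules into one unit at the saddle point trades translation and rotation for vibration. Four in five of 69 counted steps of the class show a correction from +12.7 kcal/mol to +14.7 kcal/mol, median +13.7 kcal/mol; this step's correction lies inside that range. Adding 13.7 kcal/mol to the electronic barrier of each of these steps gave the one in free energy to within 1.0 kcal/mol in at least four cases in five: the margin to keep. Tried on this step: 8.8 kcal/mol and 13.7 kcal/mol add up to 22.5 kcal/mol; the calculation gives 21.7 kcal/mol: 0.8 kcal/mol off, inside the margin.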